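`COC(=O)[N:1]=[N+:2]=[N-:6].O=C(C(F)(F)F)[CH:3]=[CH2:5]>>COC(=O)[N:1]1[N:2]=[N:6][CH2:5][C@H:3]1C(=O)C(F)(F)F`

`COC(=O)[N:1]=[N+:2]=[N-:6].COC[CH:3]=[CH2:5]>>COC[C@@H:3]1[N:1](C(=O)OC)[N:2]=[N:6][CH2:5]1`

One class holds both reactions shown: taken from left to right as drawn, either one is a 1,3-dipolar cycloaddition of an azide to an alkene.

Same in both members: the left-hand side holds an azide, its nitrogen chain running N1, N2, N6, with a methyl ester group on N1, and an alkene whose double bond joins C3 to the methylene end C5. The right-hand side holds one molecule, a five-membered ring of N1, N2, N6, C5 and C3. Two bonds are new there: N1-C3 and N6-C5. Each one joins an end of the azide chain to an alkene carbon. No pair of atoms bonded on the left-hand side comes apart. What goes is bond multiplicity: C3-C5 drops to a single bond, and N1-N2 drops to a single bond. The formal plus charge on N2 and the formal minus charge on N6 are gone as well.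

The one change between the members is the group on C3. In the trifluoroacetyl member, C3 bears the carbonyl carbon of the trifluoroacetyl group, and that carbon carries the trifluoromethyl group. In the methoxymethyl member, C3 bears the methylene carbon of the methoxymethyl group, and that carbon carries the methoxy oxygen. On the left-hand side the group therefore sits directly on an alkene carbon, C3, while C5 bears hydrogens alone. On the right-hand side it sits on the ring carbon C3, an atom of the new N1-C3 bond, next to the ester-bearing N1.

Two reaction energies within 1.0 kcal/mol of each other are too close to call; otherwise the more negative one is named as the lower; reactants and products keep their gas-phase structures, and the solvent model is applied to these in a single-point calculation; both reaction energies are defined alike: the difference between the separate, relaxed molecules of the two sides, with the left-hand side subtracted; the four reaction energies are electronic energies, computed at B3LYP-D3(BJ)/def2-SVP.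

In the gas phase the trifluoroacetyl member shows a reaction energy of -25.9 kcal/mol, the methoxymethyl member one of -32.5 kcal/mol; the methoxymethyl member's reaction energy is the lower of the two, by 6.6 kcal/mol.

Taken in a conductor-like polarizable continuum model of acetonitrile, the reaction energy is -27.4 kcal/mol in the trifluoroacetyl member's case and -34.4 kcal/mol in the methoxymethyl member's, so that the methoxymethyl member lies 7.0 kcal/mol lower.

On paper, the methoxymethyl member's reaction forwards and the trifluoroacetyl member's backwards add up to an exchange, whose energy is the methoxymethyl member's reaction energy less the trifluoroacetyl member's.

The shifts from the gas phase to the conductor-like model of acetonitrile are -1.5 kcal/mol (the trifluoroacetyl member) and -1.9 kcal/mol (the methoxymethyl member); the difference reads -6.6 kcal/mol in the gas phase and -7.0 kcal/mol in the conductor-like model of acetonitrile and so changes by 0.4 kcal/mol.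

In this class, where 837 pairs of 758 reactions are counted, a pair's difference changes by a median of 0.5 kcal/mol, against 1.0 kcal/mol for a reaction energy alone, both as sizes; in eight pairs out of ten the change is 1.3 kcal/mol or less; ranking is possible in the gas phase for 574 pairs: in the conductor-like model of acetonitrile the ranking comes out the same in 505, opposite in 8, too close to call in 61; this pair is one of the pairs counted for the class.

If a pair is a new one of this class, estimate the difference in the conductor-like model of acetonitrile by the one in the gas phase; eight times out of ten the two lie within 1.3 kcal/mol; of the 574 ranked pairs the ranking survives in 505; one reaction energy alone shifts by 1.0 kcal/mol in the median, at least double the 0.5 kcal/mol of a difference; the 1.3 kcal/mol reflects how the differences scatter, not how accurate the continuum model is.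

This pair's own difference changes by 0.4 kcal/mol between the two settings, within the rule's 1.3 kcal/mol; in the gas phase as in the conductor-like model of acetonitrile, the lower reaction energy belongs to the methoxymethyl member.

How often such an estimate holds was counted on some computed cases of the class; for further cases it may hold less often.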